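In `[H]/[N:5]=[CH:4]\C=C.C[C:6](C)([NH2:9])[CH3:2]>>C[C:6](C)=[NH:9].C=C[CH:4]([NH2:5])[CH3:2]`, with C2-C4 and H9-N5 to be made and C6-C2 and N9-H9 to be broken, what does the step do at its named atoms? A carbon-carbon bond forms, a hydrogen-nitrogen bond forms, a carbon-carbon bond breaks, a hydrogen-nitrogen bond breaks, a carbon-nitrogen single bond becomes a double bond and a carbon-nitrogen double bond becomes a single bond: this step and the other members of its class, steps that start from two molecules, taken from a public data set and computed anew, share this pattern of bonds. The sorting looks at the changing bonds and at which of them share an atom, at nothing beyond in the molecules; the members hold up to 10 non-hydrogen atoms. One molecule is an imine: N5 is double-bonded to C4 and carries one hydrogen, and C4 carries one hydrogen and a vinyl group. The other is tert-butylamine: C6 carries three methyl groups, of which C2 is one, and the amino nitrogen N9, which carries two hydrogens, of which H9 is one. The methyl carbon C2 changes partner from C6 to C4, and H9 changes partner from N9 to N5. C4-N5 drops to a single bond and C6-N9 rises to a double bond. At the saddle point the reacting atoms C2, C4, N5, H9, N9 and C6 form a ring of six atoms, four of them from the amine and two from the imine. In the products, C4 bears a hydrogen, the vinyl group, the methyl group of C2 and the amino nitrogen N5, which has two hydrogens; C6 bears two methyl groups and a double bond to N9, which has one hydrogen. In this class two molecules meet at the saddle point; its barriers here are measured from the separated molecules, at B3LYP-D3(BJ)/def2-SVP, gas phase, on that level's own geometries and harmonic frequencies. A barrier with zero-point energy is the electronic barrier plus the change in the energy that vibrations retain at absolute zero. This step's barrier: 64.6 kcal/mol in electronic energy, 61.5 kcal/mol with zero-point energy; the correction is -3.1 kcal/mol. -1.6 kcal/mol is the median correction over 91 of the class's steps, and -3.0 kcal/mol to -0.1 kcal/mol holds four in five of them; the step told here lies under that range. For a further step of the class: its electronic barrier less 1.6 kcal/mol, margin 1.5 kcal/mol: enough in at least four of five counted steps. For this step the median correction gives 63.0 kcal/mol, the computed barrier 61.5 kcal/mol: a gap of 1.5 kcal/mol, inside the margin; the margin is the longer of that range's two sides from the median, so a step beyond the end nearer the median can still lie inside it. This step's electronic barrier is better taken from ωB97M-V/def2-TZVP, which on the same geometries gives 77.1 kcal/mol.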